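We start with the ring on the board, `COC(=O)[C:3]1=[C:5](OC(C)=O)[CH2:2][S:1](=O)(=O)[CH2:9]1`. S1 carries two oxygens and has a methylene carbon on each side, C2 and C9. C2 is bonded to C5, which bears the acetoxy group. C9 is bonded to C3, which bears the ester group, and the ring double bond joins C3 and C5. The step we want to read is `COC(=O)[C:3]1=[C:5](OC(C)=O)[CH2:2][S:1](=O)(=O)[CH2:9]1>>COC(=O)[C:3]([C:5](OC(C)=O)=[CH2:2])=[CH2:9].O=[S:1]=O`. The step drawn here, read from left to right, is a cheletropic loss of sulfur dioxide from a 3-sulfolene to a diene. From the drawing, C2-S1 and C9-S1 break in the same step, C2-C5 rises to a double bond, C3-C9 rises to a double bond, and C5-C3 drops to a single bond.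

What should this cost? The forecaster judged that the two carbon-sulfur bonds are the weak bonds of the ring. It reasoned that the step needs only the lengthening of those two bonds and a twist of the methylene ends. The forecaster expected good orbital overlap throughout and no charge separation. It argued that the ester group and the acetoxy group should stay conjugated in the diene, so neither should change the barrier greatly. The forecaster reasoned that two strong bonds break and, mistakenly, that only conjugation is gained (a carbon-carbon π bond is gained as well), so it expected the step to cost electronic energy.

Before any energy goes on the board, we fix our convention: the level is ωB97M-V/def2-TZVP//B3LYP-D3(BJ)/def2-SVP in the gas phase and the energies are given in electronic energy, unless something else is named; a barrier is counted from the reactant at its lowest located minimum. For the saddle point, the calculation has a barrier in electronic energy above the reactant at its lowest located minimum at ωB97M-V/def2-TZVP//B3LYP-D3(BJ)/def2-SVP in the gas phase that comes to 35.7 kcal/mol. On the climb, the blind forecast of 33.0 kcal/mol for the barrier in electronic energy above the reactant at its lowest located minimum at ωB97M-V/def2-TZVP//B3LYP-D3(BJ)/def2-SVP in the gas phase lies 2.7 kcal/mol under the calculated value.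

Where does that count begin? The reactant is a single molecule, and the path has a minimum of its own at the reactant end. Starting from that point, we have a barrier in electronic energy above the minimum at the reactant end of the path at ωB97M-V/def2-TZVP//B3LYP-D3(BJ)/def2-SVP in the gas phase that comes to 35.7 kcal/mol.

Next we hold the structures still and change the level. With the saddle point and the minima on both sides kept as optimised at B3LYP-D3(BJ)/def2-SVP, the barrier in electronic energy above the reactant at its lowest located minimum in the gas phase comes to 21.8 kcal/mol at B3LYP-D3(BJ)/def2-SVP, 27.4 kcal/mol at B3LYP-D3(BJ)/def2-TZVP, 29.8 kcal/mol at M06-2X/6-311+G(d,p), 31.8 kcal/mol at M06-2X/6-31G(d) and 35.7 kcal/mol at ωB97M-V/def2-TZVP. We can take the shifts one at a time. Set against B3LYP-D3(BJ)/def2-SVP, B3LYP-D3(BJ)/def2-TZVP//B3LYP-D3(BJ)/def2-SVP raises the barrier, counted from the reactant at its lowest located minimum, by 5.6 kcal/mol, both in electronic energy in the gas phase. Set against B3LYP-D3(BJ)/def2-SVP, M06-2X/6-311+G(d,p)//B3LYP-D3(BJ)/def2-SVP raises the barrier, counted from the reactant at its lowest located minimum, by 8.0 kcal/mol, both in electronic energy in the gas phase. Set against B3LYP-D3(BJ)/def2-SVP, M06-2X/6-31G(d)//B3LYP-D3(BJ)/def2-SVP raises the barrier, counted from the reactant at its lowest located minimum, by 10.0 kcal/mol, both in electronic energy in the gas phase.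

Where does the step lead? The path ends at a reaction energy in electronic energy between the minima at the two ends of the path at ωB97M-V/def2-TZVP//B3LYP-D3(BJ)/def2-SVP in the gas phase that comes to 15.2 kcal/mol. The geometry's own level has a reaction energy in electronic energy between the minima at the two ends of the path at B3LYP-D3(BJ)/def2-SVP in the gas phase that comes to 3.1 kcal/mol. The separated molecules give a reaction energy in electronic energy between the separate, relaxed molecules of the two sides at ωB97M-V/def2-TZVP//B3LYP-D3(BJ)/def2-SVP in the gas phase that comes to 19.2 kcal/mol. The blind forecast of 17.0 kcal/mol for the reaction energy in electronic energy between the separate, relaxed molecules of the two sides at ωB97M-V/def2-TZVP//B3LYP-D3(BJ)/def2-SVP in the gas phase lies 2.2 kcal/mol under the calculated value.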